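`C[S@:3](=[O:4])[C:7]1(C#N)CCC[CH2:1]1>>C[S:3][OH:4].N#C[C:7]1=[CH:1]CCC1`

`C[S@:3](=[O:4])[C:7]1(c2cccnc2)CCC[CH2:1]1>>C[S:3][OH:4].c1cncc([C:7]2=[CH:1]CCC2)c1`

One class holds both reactions shown: taken from left to right as drawn, either one is a sulfoxide syn elimination.

The one change between the two structures: the cyano member has a cyano group on C7 where the 3-pyridyl member has a 3-pyridyl group. On the left of each reaction stands one molecule, a saturated five-membered carbocycle. C7 and C1 are neighbouring ring atoms. C7 carries the changed group and also S3, the sulfoxide sulfur, which carries a methyl group and O4. C1 is a ring carbon carrying H1. On the right stand two molecules. One is S3 with its methyl group, bonded to O4, and O4 is bonded to the former H1. The other is the five-membered ring again, now a cyclopentene. For both members, the right-hand side has the new bond H1-O4. H1-C1 is gone, and C7-S3 is gone. C1-C7 rises to a double bond, and S3-O4 drops to a single bond. The changed group sits directly on C7, an atom whose bonds change, on both sides: on the left on a ring carbon that also bears S3, on the right on one end of the ring double bond. The cyano group is bonded to C7 through its carbon, the 3-pyridyl group through a ring carbon.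

Lower means more negative or less positive, and a lower member is named only where the two differ by more than 1.0 kcal/mol; for both members the reaction energy is taken between the separate, relaxed molecules of the two sides, right-hand side less left-hand side; the structures of reactants and products were optimised once, in the gas phase, and both media use them; the four reaction energies are electronic energies, computed at B3LYP-D3(BJ)/def2-SVP.

For the reaction energy in the gas phase the calculation returns 8.9 kcal/mol for the cyano member and 9.5 kcal/mol for the 3-pyridyl member: too close to call, the difference being 0.6 kcal/mol.

In a conductor-like polarizable continuum model of acetonitrile, 7.2 kcal/mol is computed as the reaction energy of the cyano member, 9.5 kcal/mol as that of the 3-pyridyl member; the difference comes to 2.3 kcal/mol, and the lower value belongs to the cyano member.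

The difference, the 3-pyridyl member's reaction energy less the cyano member's, is itself a reaction energy: that of a formal exchange, the 3-pyridyl member's reaction run forwards and the cyano member's run backwards.

The cyano member's reaction energy shifts by -1.7 kcal/mol between the gas phase and the conductor-like model of acetonitrile; the 3-pyridyl member's shifts by 0.0 kcal/mol; with its sign, the difference is +0.6 kcal/mol before and +2.3 kcal/mol after the change, 1.7 kcal/mol apart.

For 80 counted pairs from 76 reactions of the class, one reaction energy shifts by 0.8 kcal/mol and a pair's difference by 0.9 kcal/mol (median sizes); in eight pairs out of ten the difference changes by 1.9 kcal/mol at most; 46 pairs can be ranked in the gas phase, and in the conductor-like model of acetonitrile the ranking is unchanged in 37, reversed in none and lost, as too close, in 9; this pair was itself counted for the class.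

If a further pair from the class is to be judged, carry the difference in the gas phase over unchanged; eight times out of ten the difference in the conductor-like model of acetonitrile lies within 1.9 kcal/mol of that; the ranking is kept in 37 of 46 ranked pairs; here the difference is no steadier than a single reaction energy, whose median shift is 0.8 kcal/mol against 0.9 kcal/mol; agreement between the two settings is counted; the accuracy of the continuum model is a separate matter.

This pair's own difference changes by 1.7 kcal/mol between the two settings, within the rule's 1.9 kcal/mol; the call is too close in the gas phase; in the conductor-like model of acetonitrile the lower reaction energy belongs to the cyano member.

How often such an estimate holds was counted on some computed cases of the class; for further cases it may hold less often.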